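The forecaster thought first of a six-membered ring falling apart in a single motion into two neutral, stable fragments. Let us draw it so that we all see the same thing: `O=[S@@:1]1[CH2:2][CH:7]=[CH:8][CH2:6][O:4]1`. The ring as drawn holds S1, C2, C7, C8, C6 and O4, and S1 carries one further oxygen outside the ring. On the other side of the arrow we have `O=[S:1]=[O:4]` and `[CH2:2]=[CH:7][CH:8]=[CH2:6]`. So C2-S1 breaks and C6-O4 breaks. C2-C7 rises to a double bond, C8-C6 rises to a double bond, S1-O4 rises to a double bond, and C7-C8 drops to a single bond.

Now the reasoning from the structures alone. The forecaster reasoned that a carbon-sulfur single bond is long and weak, so that C2-S1 should be stretched a long way past its resting length at the saddle point. It reasoned that the carbon-oxygen bond is shorter and stronger, so that C6-O4 should be stretched by a smaller amount. For the barrier, the forecaster argued that both fragments are stable, that the diene is conjugated and that a small gas is released, so that the climb should be an easy one for a fragmentation of this kind. As to the look of the saddle point, the forecaster judged that both bonds would be substantially but not completely broken, and it expected the pi system of the diene to be only partly rearranged. It concluded that the transition state would be central.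

We turn to the optimised structures, and we begin with geometry. The sulfur end starts with C2-S1 at 1.85 Å at the reactant end of the path, and the saddle point has C2-S1 at 2.35 Å at the transition state. On that distance, the forecast of 2.55 Å for C2-S1 came out 0.20 Å too long. The oxygen end of the ring starts with C6-O4 at 1.43 Å at the reactant end of the path, and we then find C6-O4 at 1.95 Å at the transition state. The forecast of 2.05 Å for C6-O4 came out 0.10 Å too long, which counts as a hit. The reacting atoms form a ring of six atoms there, in the exo shape, and the structure carries a single imaginary frequency of 397i cm-1.

Next we ask how much bonding is left across the two gaps. A word on definitions: the charges are IAO charges and the bond orders are of Wiberg's kind, in the IAO basis, at B3LYP-D3(BJ)/def2-SVP. In the calculation, the bond order of C2-S1 at the transition state, 0.39, and that of C6-O4, 0.41, are about the same. Along the carbon chain we read C2-C7 with a bond order of 1.43 at the transition state, C7-C8 with a bond order of 1.44 and C8-C6 with a bond order of 1.40. Counted as progress, on average the two breaking bonds stand at 57% of their change in bond order. Where that places the saddle point along the way: the blind forecast that the transition state would be central holds: the transition state is central.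

What remains on the board is the height. For the convention, energies are given in free energy (low modes after Grimme, 1 atm) at M06-2X/def2-TZVP//B3LYP-D3(BJ)/def2-SVP in the gas phase, unless something else is named, and a barrier is counted from the reactant at its lowest located minimum. The calculation gives a barrier of 25.3 kcal/mol in free energy (low modes after Grimme, 1 atm) above the reactant at its lowest located minimum at M06-2X/def2-TZVP//B3LYP-D3(BJ)/def2-SVP in the gas phase. Against this number, the blind forecast of 25.0 kcal/mol for the barrier in free energy (low modes after Grimme, 1 atm) above the reactant at its lowest located minimum at M06-2X/def2-TZVP//B3LYP-D3(BJ)/def2-SVP in the gas phase came out 0.3 kcal/mol too low, which counts as a hit.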